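Student: What changes in this step, and what can its barrier tell me about a further step of the same class?

Tutor: Start with the groups that the drawing puts on the reacting atoms: `COC/[N:9]=[CH:8]/[CH:4]=[CH:7]\[O:3][C:6](C)=O>>COC[N:9](/[CH:8]=[CH:4]\[CH:7]=[O:3])[C:6](C)=O`. As drawn, from left to right, this step is a 1,5-shift of an acyl group from oxygen to nitrogen. In the reactant, N9 is an imine nitrogen, double-bonded to C8 and carrying a methoxymethyl group. O3 is the single-bonded oxygen of an enol ester, joined to C7 on one side and to the acetyl carbon C6 on the other. C6 bears a methyl group and a doubly bonded oxygen. A chain of three carbons links the two ends: C8 is single-bonded to C4, C4 is double-bonded to C7, and each of the three carries one hydrogen. In the step, N9-C6 forms and O3-C6 breaks. C8-C4 rises to a double bond and C7-O3 rises to a double bond, while N9-C8 drops to a single bond and C4-C7 drops to a single bond. The product has an amide nitrogen at N9, bonded to three carbons, and an aldehyde group at C7.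

A solvent model enters by single points alone, on the geometries optimised in the gas phase; the barriers told here are electronic energies, all at B3LYP-D3(BJ)/def2-SVP; the zero of every barrier is the reactant at its lowest located minimum. For this step the calculation gives a barrier of 11.8 kcal/mol in the gas phase and of 11.7 kcal/mol in a conductor-like polarizable continuum model of toluene; that makes a shift of -0.1 kcal/mol. Among the steps counted for the class, 155 in all, the shift of the barrier has -0.9 kcal/mol as its median and -1.5 kcal/mol to -0.2 kcal/mol as the span of eight in ten; this step belongs to those counted and lies above that span. As for a further step of this class, the estimate of the barrier in the conductor-like model of toluene is the value in the gas phase less 0.9 kcal/mol, in most cases within 0.7 kcal/mol (so far does the span reach from its median); that margin is on the change of medium alone; the margin of this class is larger than half of its median shift (0.7 kcal/mol against 0.9 kcal/mol): in eight of ten counted steps the barrier shifts the same way, by -1.5 kcal/mol at one end and -0.2 kcal/mol at the other. With this step's own numbers the rule reads 11.8 kcal/mol less 0.9 kcal/mol, or 10.9 kcal/mol; the calculation in the conductor-like model of toluene gives 11.7 kcal/mol, a distance of 0.8 kcal/mol, outside the margin; had nothing been taken off, only 0.1 kcal/mol would lie between the two: this step is served better without the rule.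

How often such an estimate holds was counted on some computed cases of the class; for further cases it may hold less often.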